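Look at the groups on and next to the reacting atoms in this drawing: `C[C:6](=[O:3])[CH:10]=[C:4]=[O:8].C=C[CH:1]=[O:2]>>C=C[C@@H:1]1[O:3][C:6](C)=[CH:10][C:4](=[O:8])[O:2]1`

The step drawn here, read from left to right, is a [4+2] cycloaddition of an alpha-oxoketene with a carbonyl compound to a 1,3-dioxin-4-one.

What sits at those atoms on the left? In the ketene, C6 bears a methyl group and a double bond to O3, and it is joined to C10, a carbon with one hydrogen. C10 is double-bonded to C4, and C4 is double-bonded to O8. The partner is acrolein, an aldehyde: C1 carries one hydrogen and a vinyl group, and it has a double bond to O2.

And the right side? You see one molecule, with a six-membered ring made of C1, O3, C6, C10, C4 and O2. Which bonds are new? There are two: O3-C1 forms, and C4-O2 forms. Which bonds are gone? No pair of atoms comes apart. C1-O2 drops to a single bond, O3-C6 drops to a single bond and C10-C4 drops to a single bond, while C6-C10 rises to a double bond.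

What do the reacting atoms carry in the product? C1 is an acetal carbon with four different groups, namely hydrogen, vinyl, O2 and O3, and the drawing gives it one configuration. C4 is the carbon of an ester group, with O2 as its ring oxygen.

The geometries come from B3LYP-D3(BJ)/def2-SVP and stay the same at both levels; the energies are electronic, in the gas phase; each reaction energy is taken between the separate, relaxed molecules of the two sides.

At B3LYP/def2-SVP this step's reaction energy is -24.2 kcal/mol; at B3LYP-D3(BJ)/def2-SVP it is -29.1 kcal/mol: a shift of -4.9 kcal/mol.

In this class, with 473 steps counted, shifts run from -7.6 kcal/mol to -4.3 kcal/mol in eight cases of ten, with a median of -6.1 kcal/mol; this step is among those counted and lies inside that span.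

Given a further step of the class, take 6.1 kcal/mol off its reaction energy at B3LYP/def2-SVP to estimate the one at B3LYP-D3(BJ)/def2-SVP, with a margin of 1.8 kcal/mol, that span's farthest reach from its median; what the margin covers is the shift's spread among the counted steps, not the error of either level.

This step by the rule: -24.2 kcal/mol less 6.1 kcal/mol comes to -30.3 kcal/mol; at B3LYP-D3(BJ)/def2-SVP the calculation gives -29.1 kcal/mol; the two values lie 1.2 kcal/mol apart, inside the margin.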